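`CC(=O)OC[N+:6]([BH-:3](C)C)=[CH2:7]>>CC(=O)OC[N:6]([B:3](C)C)[CH3:7]`

`C[BH-:3](C)[N+:6](C(F)(F)F)=[CH2:7]>>C[B:3](C)[N:6](C(F)(F)F)[CH3:7]`

Each of the two reactions drawn here, read from left to right, is a hydride shift from boron to carbon in the Lewis adduct of a borane and an imine.

The acetoxymethyl member and the trifluoromethyl member share the same reacting core. In both starting molecules, boron B3 carries two methyl groups and the hydrogen H3, and it is bonded to the nitrogen N6. Nitrogen N6 is double-bonded to C7, a plain methylene end. As drawn, B3 has a formal minus charge and N6 a formal plus charge. The same bond changes are drawn in both reactions. The new bond H3-C7 forms. The bond B3-H3 breaks. C7-N6 drops to a single bond. B3-N6 is drawn as a single bond on both sides. The one group that is changed sits directly on N6, the atom between B3 and C7. In the acetoxymethyl member, N6 bears a carbon with two hydrogens, and that carbon is bonded to the oxygen of an acetate ester. In the trifluoromethyl member, N6 bears a carbon with three fluorines. Each product is a neutral molecule. Its boron B3 has three bonds, to two methyl groups and N6. Its nitrogen N6 bears B3, the changed group and a new methyl group made up of C7 and the former H3.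

A gap is called only where it is larger than 1.0 kcal/mol; both members' barriers are counted from the reactant at its lowest located minimum; every barrier below is computed at B3LYP-D3(BJ)/def2-SVP in the gas phase; each structure is optimised at B3LYP-D3(BJ)/def2-SVP, and the harmonic frequencies are computed on it at the same level; a free energy here means 298.15 K and an ideal gas at 1 atm for every molecule.

The acetoxymethyl member's barrier stands at 25.4 kcal/mol and the trifluoromethyl member's at 18.4 kcal/mol in electronic energy; the gap is 7.0 kcal/mol, and the lower barrier is the trifluoromethyl member's.

In free energy, the acetoxymethyl member has a barrier of 25.6 kcal/mol and the trifluoromethyl member one of 17.4 kcal/mol; the trifluoromethyl member's is the lower by 8.2 kcal/mol.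

The barriers move by +0.2 kcal/mol for the acetoxymethyl member and by -1.0 kcal/mol for the trifluoromethyl member between electronic energy and free energy; the gap, the trifluoromethyl member's barrier less the acetoxymethyl member's, goes from -7.0 kcal/mol to -8.2 kcal/mol: a move of 1.2 kcal/mol.

Taking the counted pairs of the class together, 115 pairs of 80 reactions, barriers move by 0.7 kcal/mol in the median, gaps by 0.6 kcal/mol, each taken without its sign; in eight of ten pairs the gap moves by 1.3 kcal/mol at most; 75 of the pairs have a gap that is called in electronic energy: in free energy the order is kept in 66 of these, turned round in none and too close to call in 9; this pair is among those counted.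

For a further pair of this class, what the gap is in electronic energy serves as the estimate in free energy, and 1.3 kcal/mol is what eight of ten keep within; a single barrier moves further, though by less than twice as much: 0.7 kcal/mol in the median against 0.6 kcal/mol; how true the harmonic treatment is lies outside these numbers.

This pair's gap moves by 1.2 kcal/mol, within the 1.3 kcal/mol that eight of ten keep; the pair's order holds: the trifluoromethyl member has the lower barrier in electronic energy and in free energy.

How often such an estimate holds was counted on some computed cases of the class; for further cases it may hold less often.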